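On the left of `C=CC[N+:7](=[CH2:5])[O-:2].CC(=O)N[C:6](C)=[CH2:1]>>C=CC[N:7]1[CH2:5][CH2:1][C@@:6](C)(NC(C)=O)[O:2]1`, C5 is a methylene end double-bonded to N7, and N7, with its formal positive charge, carries both O2, with a formal negative charge, and an allyl group. In the other partner, C6 bears a methyl group and the nitrogen of an acetamide group, while C1 is a bare methylene end. Reading across to the product, C5-C1 forms and O2-C6 forms. C5-N7 drops to a single bond, and C1-C6 drops to a single bond. A ring of five atoms closes in the product, made up of N7, C5, C1, C6 and O2, and the double bond of the allyl group stands unchanged.

The step drawn here, read from left to right, is a 1,3-dipolar cycloaddition of a nitrone to an alkene.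

The saddle point of this step is endo, with methyl as the reference group, and its reacting atoms form a ring of five atoms. This saddle point and the minima on both sides were optimised at B3LYP-D3(BJ)/def2-SVP; each other level is a single point on those geometries. How high is the barrier at each level? What shift does each other level bring? The level is B3LYP-D3(BJ)/def2-SVP in the gas phase, the energies are given in electronic energy and a barrier is counted from the complex of the two partners, unless something else is named.

The first change is of basis set alone. Set against B3LYP-D3(BJ)/def2-SVP, B3LYP-D3(BJ)/6-31G(d)//B3LYP-D3(BJ)/def2-SVP moves the barrier, counted from the complex of the two partners, by 0.9 kcal/mol: the two values count as about the same; both barriers are in electronic energy in the gas phase. The next change is of functional, with the basis set kept. Set against B3LYP-D3(BJ)/def2-SVP, PBE0-D3(BJ)/def2-SVP//B3LYP-D3(BJ)/def2-SVP lowers the barrier, counted from the complex of the two partners, by 1.9 kcal/mol; both barriers are in electronic energy in the gas phase.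

The barriers themselves begin with the geometry's own level, where the step faces a barrier of 16.4 kcal/mol at B3LYP-D3(BJ)/def2-SVP in the gas phase, in electronic energy, above the complex of the two partners. Next stands a barrier of 15.5 kcal/mol at B3LYP-D3(BJ)/6-31G(d)//B3LYP-D3(BJ)/def2-SVP in the gas phase, in electronic energy, above the complex of the two partners. The third value is a barrier of 14.5 kcal/mol at PBE0-D3(BJ)/def2-SVP//B3LYP-D3(BJ)/def2-SVP in the gas phase, in electronic energy, above the complex of the two partners.

Now the energy between the two ends of the path, for the same levels in the same order. The step has a reaction energy of -19.5 kcal/mol at B3LYP-D3(BJ)/def2-SVP in the gas phase, in electronic energy, between the minima at the two ends of the path. Next comes a reaction energy of -22.3 kcal/mol at B3LYP-D3(BJ)/6-31G(d)//B3LYP-D3(BJ)/def2-SVP in the gas phase, in electronic energy, between the minima at the two ends of the path. The list closes with a reaction energy of -27.4 kcal/mol at PBE0-D3(BJ)/def2-SVP//B3LYP-D3(BJ)/def2-SVP in the gas phase, in electronic energy, between the minima at the two ends of the path.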